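In `COC(OC)/C(C)=[C:3]1\[CH2:6][C:2](=O)[O:1]1>>COC(OC)C(C)=[C:3]=[O:1].O=[C:2]=[CH2:6]`, C6-C3 and C2-O1 break, C6-C2 rises to a double bond and O1-C3 rises to a double bond. No bond forms between atoms that start apart. The starting molecule is a cyclic ester with a four-membered ring. Its ring runs from O1 to C2, on to C6 and C3, and back to O1. O1 is the ring oxygen, and C2 is the carbonyl carbon, with its carbonyl oxygen outside the ring. C6 is a methylene group between C2 and C3; it carries two hydrogens and no other group. C3 carries an exocyclic double bond to an outer carbon, and that outer carbon bears a methyl group and a dimethoxymethyl group. The acetal carbon of this last group has two methoxy groups and one hydrogen, and it stands two bonds from C3. The ring comes apart into two small molecules, each with two double bonds side by side on one carbon. In one, C2 now bears a double bond to its carbonyl oxygen and a double bond to C6, which is a methylene end. In the other, C3 now bears a double bond to O1 next to its double bond to the outer carbon.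

The numbers of 54 reactions of our own computing, each, as drawn, a [2+2] cycloreversion of a 4-alkylidene beta-lactone to two ketenes, stand together on a card (a summary in numbers, counted over reactions of one class) of this reaction's class; without exception they start from a beta-lactone with no group at position 3 and an exocyclic double bond at position 4 whose outer carbon bears either one group or methyl and a second group, a 4-isopropylidene beta-lactone with one group at position 3, or a 4-methylene beta-lactone with methyl and a second group at position 3. At ωB97M-V/def2-TZVP//B3LYP-D3(BJ)/def2-SVP in the gas phase, all energies are electronic; a barrier counts from the minimum at the reactant end of the path. Half of the card's barriers lie under 49.7 kcal/mol, half over it; the middle eight tenths reach from 45.1 kcal/mol to 54.1 kcal/mol. With each member left out in turn, the median of the others misses its barrier by 2.6 kcal/mol on the mean and comes within two kcal/mol for 52% of them. For this reaction, left out of the count, the card says 49.7 kcal/mol. Computed, this reaction's barrier comes to 47.2 kcal/mol. The range of eight in ten of the card's barriers has this one inside it. The estimate is 2.5 kcal/mol too high; this miss is about as large as the card's mean error, 2.6 kcal/mol. At the saddle point, C6-C3 spans 1.61 Å to 1.77 Å over the card's middle eight tenths, is estimated at 1.65 Å and calculated at 1.62 Å; C2-O1 spans 2.32 Å to 2.46 Å over the card's middle eight tenths, is estimated at 2.42 Å and calculated at 2.37 Å.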